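`O=[C:9]=[CH:7]F.O=[C:8]=[CH:2]F`

A student asks: if the fluorine on C7 of one ketene is swapped for an ethyl group, what happens to the barrier of its dimerization with the other ketene?

Start with what the drawings show. One molecule stays the same in both reactions: `O=C=CF`, with a fluorine on C2 and with C8 as its carbonyl carbon. The other molecule is `O=C=CF` in the fluoro member and `CC[CH:7]=[C:9]=O` in the ethyl member, and its carbonyl carbon is C9. The group that varies therefore sits directly on C7, an atom that gains a bond. C7-C8 forms, and C9-C2 forms as well. The drawn products, `O=[C:8]1[C@H:7](F)[C:9](=O)[C@H:2]1F` and `CC[C@H]1C(=O)[C@H](F)C1=O`, each hold a four-membered ring.

Now think about what someone would predict from these structures with no calculation at hand. The forecaster reasoned that C7 would act as the nucleophilic end and attack C8. The forecaster expected an ethyl group to push electron density toward C7 and to make it a better donor. The forecaster thought that fluorine on C7 would withdraw electron density and weaken that donor role. It also expected the two fluorines to repel each other as the ring closes. The forecaster concluded that the ethyl member would have the lower barrier, and it guessed a size for the gap between the two.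

Energies are given in electronic energy at ωB97M-V/def2-TZVP//B3LYP-D3(BJ)/def2-SVP in the gas phase, unless something else is named, and a barrier is counted from the separated molecules. On the direction of the effect: the blind forecast that the ethyl member would have the lower barrier holds: the barrier in electronic energy above the separated molecules at ωB97M-V/def2-TZVP//B3LYP-D3(BJ)/def2-SVP in the gas phase for the ethyl member, 7.3 kcal/mol, is lower than that for the fluoro member, 8.7 kcal/mol. As for the size of the gap, the blind forecast of 3.0 kcal/mol for the gap by which the ethyl member would lie below the other, both barriers taken in electronic energy above the separated molecules at ωB97M-V/def2-TZVP//B3LYP-D3(BJ)/def2-SVP in the gas phase, came out 1.6 kcal/mol too large, which counts as a hit. Stated as one step from the fluoro member to the ethyl member, the barrier in electronic energy above the separated molecules at ωB97M-V/def2-TZVP//B3LYP-D3(BJ)/def2-SVP in the gas phase of the ethyl member lies 1.4 kcal/mol below that of the fluoro member.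

Next, look inside each transition state. The bond orders are of Wiberg's kind, in the IAO basis and the charges are IAO charges, at B3LYP-D3(BJ)/def2-SVP. The bonds to ask about are C7-C8, on the carbon that carries the varied group, and then C9-C2. At the transition state of the fluoro member, C7-C8 is further along than C9-C2, and C7-C8 is further along than C9-C2 at the transition state of the ethyl member. On the place of the saddle point along the path, the transition state is early in both members. The two members are about the same in the mean share of their change in bond order that the two forming bonds have made, the charge on C8 and the synchronicity, all at the transition state.

Then come the charges on the varied molecule, taking its two reacting carbons in turn. The charge on C7 at the transition state of the fluoro member, 0.03 e, is more positive than that at the transition state of the ethyl member, -0.25 e. Moving along to its carbonyl carbon, the charge on C9 at the transition state of the fluoro member, 0.47 e, is more negative than that at the transition state of the ethyl member, 0.50 e. C2, the carbon that C9 bonds to, carries a charge of -0.04 e on C2 at the transition state of the fluoro member, and the ethyl member shows a charge of -0.06 e on C2 at the transition state of the ethyl member.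

The step ends at the drawn products, and the reaction energy in electronic energy between the separate, relaxed molecules of the two sides at ωB97M-V/def2-TZVP//B3LYP-D3(BJ)/def2-SVP in the gas phase for the fluoro member, -42.2 kcal/mol, is lower than that for the ethyl member, -36.9 kcal/mol.

You can also compare a second reading of the barriers. Here the fluoro member has a barrier of 4.7 kcal/mol in electronic energy above the separated molecules at B3LYP-D3(BJ)/def2-SVP in the gas phase for the fluoro member. Beside it, the ethyl member has a barrier of 3.7 kcal/mol in electronic energy above the separated molecules at B3LYP-D3(BJ)/def2-SVP in the gas phase for the ethyl member.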